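Start with what sits on the reacting atoms in `C[C:2](=[O:7])[SiH2:5]C1CC1>>C[C:2][O:7][SiH2:5]C1CC1`. What do you find on the left? C2 is the carbonyl carbon: it carries a methyl group, a double bond to O7 and a single bond to Si5. O7 has its double bond to C2 and carries no other group. Si5 carries two hydrogens and a cyclopropyl group, and its fourth bond goes to C2. That cyclopropyl group is a ring of three carbons. One ring carbon is the atom bonded to Si5. Look at how the three reacting atoms are arranged: O7 and Si5 both hang on C2, and they have no bond to each other. The step drawn here, read from left to right, is a 1,2-shift of silicon from carbon to oxygen in an acylsilane.

So what changes as you read from left to right? Si5-O7 forms. Si5-C2 breaks. C2-O7 drops to a single bond. That gives you one new bond and one lost bond at silicon, and one bond between carbon and oxygen that changes its order.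

What stays where it was? The methyl group stays on C2. The two hydrogens and the cyclopropyl group stay on Si5. The ring keeps all its bonds as drawn.

Now read the right-hand side. O7 stands between C2 and Si5, with a single bond to each. Si5 again has four bonds: one to O7, two to its hydrogens and one to the ring carbon. And C2? Count its bonds as drawn and you reach two, one to the methyl group and one to O7. Are any formal charges drawn? You find none on either side. Does anything enter or leave? Both sides hold the same atoms, so one molecule goes over into another of the same formula. The three reacting atoms that you met on the left are the same three on the right, now linked in the order C2, O7, Si5.

A bond's progress is the share made of its change in Wiberg bond order from end to end of the path; the energies, electronic, in the gas phase, at B3LYP-D3(BJ)/def2-SVP, count from the minimum at the reactant end of the path. This step's barrier is 34.2 kcal/mol and its reaction energy +31.6 kcal/mol. The saddle point has Si5-O7 at 1.83 Å (bond order 0.46) and Si5-C2 at 2.07 Å (bond order 0.44). On the mean the two forming and breaking bonds have come 60% of their way at the saddle point; the 50 steps of its class computed alike show a median of 56%, eight of ten between 50% and 62%: this step lies inside that span. Halved at the median of their reaction energies, +32.5 kcal/mol, these steps show a median of 51% at the saddle points of the less uphill half and of 58% in the other half: in this class the bonds have come less far at the saddle points of the less uphill steps; this step is of the less uphill half. Taken class by class, 154 classes computed alike: the classes' saddle points lie at a median of 26% in the third with the most downhill median reaction energies (-108.0 kcal/mol to -35.0 kcal/mol), 39% in the middle third, 51% in the third at the uphill end (-10.0 kcal/mol to +38.3 kcal/mol); this step's class, at +32.5 kcal/mol, belongs to the last third; for related steps textbooks know this direction, the more downhill the earlier the saddle point, as the Hammond postulate. Within 6 points of the median of this step's class: there lie eight of ten or more of its steps, and so much a next step of the class has to allow for; less far the less uphill that next step is. With the geometries unchanged, a better level, ωB97M-V/def2-TZVP, gives this step a barrier of 26.8 kcal/mol and a reaction energy of +24.8 kcal/mol. At ωB97M-V/def2-TZVP the median reaction energy for this step's class would be about +26 kcal/mol in place of +32.5 kcal/mol.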